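`C[n:3]1[n:6][n:8][c:9](-c2ccc(-c3ncco3)o2)[n:7]1`

Notes to self on this step. A methyl group sits on N3. C9 carries a furan ring, bonded through a furan carbon next to the furan oxygen. The other carbon next to that oxygen carries an oxazole ring, bonded through the oxazole carbon that lies between the oxazole oxygen and nitrogen. N6, N7 and N8 carry no substituent. The step as drawn: `C[n:3]1[n:6][n:8][c:9](-c2ccc(-c3ncco3)o2)[n:7]1>>C[N-:3][N+:7]#[C:9]c1ccc(-c2ncco2)o1.[N:6]#[N:8]`. The step drawn here, read from left to right, is a loss of dinitrogen from a 2-substituted tetrazole to a nitrile imine.

Left side: one molecule, `C[n:3]1[n:6][n:8][c:9](-c2ccc(-c3ncco3)o2)[n:7]1`. Its tetrazole ring has five atoms, four nitrogens and one carbon, in the sequence N3, N6, N8, C9, N7, with N7 closing back onto N3. Right side: two molecules. One is `C[N-:3][N+:7]#[C:9]c1ccc(-c2ncco2)o1`, the nitrile imine, which holds the methyl group, N3, N7, C9 and both outer rings in an open chain running from the methyl group to the furan ring. Formal charges appear here: minus on N3, plus on N7. The other molecule is `[N:6]#[N:8]`, dinitrogen, made up of N6 and N8.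

Two bonds break: C9-N8 and N3-N6. With both gone, the tetrazole ring is open and N6 and N8 have no link to the rest of the molecule. On the product side, no bond joins a pair of atoms that were unbonded in the tetrazole. What the drawing has new there is bond multiplicity: C9-N7 is drawn as a triple bond, and so is N6-N8. N3 ends up with two neighbours, the methyl carbon and N7, and C9 with two, N7 and the furan carbon.

One set of geometries, optimised at B3LYP-D3(BJ)/def2-SVP, serves both levels; all energies are electronic energies in the gas phase; reaction energies are differences between the separate, relaxed molecules of the two sides.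

The reaction energy of this step is 22.2 kcal/mol at M06-2X/def2-TZVP, 25.3 kcal/mol at ωB97M-V/def2-TZVP: the reaction energy shifts by +3.1 kcal/mol.

Among the 274 steps counted for this class, the shift has a median of +3.6 kcal/mol, eight of ten from +3.0 kcal/mol to +5.4 kcal/mol; this step is among those counted and lies inside that span.

For a further step in this class, its reaction energy at M06-2X/def2-TZVP plus 3.6 kcal/mol stands for the one at ωB97M-V/def2-TZVP, with a margin of 1.8 kcal/mol, that span's farthest reach from its median; such a margin covers the move from one level to the other and says nothing of the error left at the second.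

Applied to this step, the rule turns 22.2 kcal/mol into 25.8 kcal/mol (plus 3.6 kcal/mol); the value computed at ωB97M-V/def2-TZVP is 25.3 kcal/mol; the difference, 0.5 kcal/mol, is inside the margin.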